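`CCOC(=O)/[CH:3]=[CH:4]/[CH2:8][O:7][C:5]#[N:6]`

Six atoms make up the ring in which everything changes: C3, C4, C8, O7, C5 and N6. In the reactant `CCOC(=O)/[CH:3]=[CH:4]/[CH2:8][O:7][C:5]#[N:6]` they stand as an open chain. C3 and C4 share the double bond next to the ester group, C8 is the methylene carbon, O7 links C8 to the cyanate carbon C5, and N6 sits at the end of the triple bond. The product is `CCOC(=O)[C@H:3]([CH:4]=[CH2:8])[N:6]=[C:5]=[O:7]`, an isocyanate on the carbon that also bears the ester group.

Reading the bonds off the two drawings: N6-C3 forms and O7-C8 breaks. C5-O7 rises to a double bond, and C8-C4 rises to a double bond too. C4-C3 drops to a single bond. N6-C5 goes from triple to double as drawn. At the saddle point the reacting atoms form a ring of six atoms, with the ester carbonyl group s-cis to the reacting C4-C3 double bond. Note to self: the ethyl ester takes no part in the list of changing bonds, it just stays on C3.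

The saddle point and the minima on both sides were optimised at B3LYP-D3(BJ)/def2-SVP in the gas phase, and the two further levels are single points on those structures. What I want to keep from this page: how high is the barrier of this step, and how does the number differ when the level is changed? Convention for the energies: what follows is electronic energy at B3LYP-D3(BJ)/def2-SVP in the gas phase wherever nothing else is named, with each barrier counted from the reactant at its lowest located minimum.

Shifts come ahead of the absolute values. For the one alternative, going from B3LYP-D3(BJ)/def2-SVP to M06-2X/6-311+G(d,p)//B3LYP-D3(BJ)/def2-SVP, in electronic energy in the gas phase, raises the barrier, counted from the reactant at its lowest located minimum, by 7.7 kcal/mol. For the other alternative, going from B3LYP-D3(BJ)/def2-SVP to ωB97X-D/def2-TZVP//B3LYP-D3(BJ)/def2-SVP, in electronic energy in the gas phase, raises the barrier, counted from the reactant at its lowest located minimum, by 5.5 kcal/mol.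

Now the barriers themselves, same order of levels. Starting with the level of the geometry, the calculation finds a barrier in electronic energy above the reactant at its lowest located minimum at B3LYP-D3(BJ)/def2-SVP in the gas phase that comes to 15.7 kcal/mol. Next in line stands a barrier in electronic energy above the reactant at its lowest located minimum at M06-2X/6-311+G(d,p)//B3LYP-D3(BJ)/def2-SVP in the gas phase that comes to 23.4 kcal/mol. The remaining single point yields a barrier in electronic energy above the reactant at its lowest located minimum at ωB97X-D/def2-TZVP//B3LYP-D3(BJ)/def2-SVP in the gas phase that comes to 21.2 kcal/mol.

How does the isocyanate compare in energy with the cyanate? The optimised structures give a -29.2 kcal/mol reaction energy in electronic energy between the separate, relaxed molecules of the two sides at B3LYP-D3(BJ)/def2-SVP in the gas phase. On the same structures there is a -24.5 kcal/mol reaction energy in electronic energy between the separate, relaxed molecules of the two sides at M06-2X/6-311+G(d,p)//B3LYP-D3(BJ)/def2-SVP in the gas phase. The closing entry for this step is a -27.3 kcal/mol reaction energy in electronic energy between the separate, relaxed molecules of the two sides at ωB97X-D/def2-TZVP//B3LYP-D3(BJ)/def2-SVP in the gas phase.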